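Bonds to make and break, from `CC(C)C1(C)C[C:1](=[O+:8][O-:5])C1>>CC(C)C1(C)C[C:1]2(C1)[O:8][O:5]2`: C1-O5 forms, and no bond breaks outright. As drawn, from left to right, this step is a closure of a carbonyl oxide to a dioxirane. The left side is `CC(C)C1(C)C[C:1](=[O+:8][O-:5])C1`, a neutral molecule that carries two formal charges. Its carbon skeleton is a four-membered ring, and one ring carbon bears both a methyl group and an isopropyl group. C1 is the ring carbon straight across from that one. At C1 stands the carbonyl oxide unit: a double bond to O8, with O5 attached to O8 at the far end of the chain. O8 bears the formal plus charge and O5 the formal minus charge. The right side is `CC(C)C1(C)C[C:1]2(C1)[O:8][O:5]2`, an isomer of the left side. It holds a three-membered ring of one carbon and two oxygens, and this ring shares its carbon with the four-membered ring, giving a spiro centre. That shared carbon is C1. The new bond C1-O5 ties the end oxygen back onto the carbon. C1-O8 drops to a single bond. O5 is terminal on the left side, with one bond, and a ring member on the right side, with two. Neither oxygen bears a formal charge on the right side. A single level serves throughout, B3LYP-D3(BJ)/def2-SVP in the gas phase, for geometries and harmonic frequencies too; the class is one in which one molecule becomes another; each reaction energy is the difference between the reactant and the product, each at its lowest located minimum: what the product side has, less what the reactant side has; 298.15 K, every species an ideal gas at 1 atm; the entropy term means minus the temperature times the entropy of the product side less that of the reactant side, so lost entropy shows as a plus. A correction of +1.4 kcal/mol leads from this step's reaction energy of -21.5 kcal/mol in electronic energy to -20.1 kcal/mol in free energy. The entropy term alone comes to +0.9 kcal/mol: as many molecules leave as entered, and what changes is mostly vibration; the remaining +0.5 kcal/mol of the correction comes from zero-point energy and thermal enthalpy. Class aside, over 17,607 computed steps in which one molecule becomes another, none larger than 26 non-hydrogen atoms, the corrections have their median at +0.1 kcal/mol; -1.6 kcal/mol to +3.1 kcal/mol holds four in five; where no class is known, the rule by the count of molecules adds nothing to the electronic reaction energy; keep a margin of 3.0 kcal/mol. Taken by itself, this class has 32 counted steps with a median correction of +1.1 kcal/mol, and +0.3 kcal/mol to +1.6 kcal/mol holds four in five; the step told here stands inside that range. On a further step of the class the estimate of the reaction energy in free energy is its electronic reaction energy plus 1.1 kcal/mol, with a margin of 0.8 kcal/mol, and at least four in five of the counted corrections lie that near the median; the two margins come from how far the corrections scatter; the error of the level itself is in neither; this class's margin exceeds half of its median correction (0.8 kcal/mol against 1.1 kcal/mol): four in five counted steps are corrected the same way, by anything from +0.3 kcal/mol to +1.6 kcal/mol, so the class's rule gives the sign rather than the amount. This step by the count of molecules: -21.5 kcal/mol unchanged, against -20.1 kcal/mol from the calculation, a gap of 1.4 kcal/mol, inside the count's margin of 3.0 kcal/mol. By the class's rule the estimate is -21.5 kcal/mol plus 1.1 kcal/mol, or -20.4 kcal/mol: a gap of 0.3 kcal/mol to the computed -20.1 kcal/mol, inside that rule's margin of 0.8 kcal/mol; here the class's rule comes nearer.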